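`CC(C)/[CH:1]=[S+:7]/[O-:9].C[C:3](C(F)(F)F)=[CH2:5]`

Let us start at the board with what is drawn. The dipole partner is the same in all four cases, `CC(C)/[CH:1]=[S+:7]/[O-:9]`: C1 carries an isopropyl group and one hydrogen and is double-bonded to the positive S7, and S7 carries the negative O9. On the alkene side we have C5, a bare methylene end, and C3, which bears a methyl group and the group we vary. The varied group sits directly on a reacting atom. Two bonds form in every member, C1-C3 and O9-C5, and the reacting atoms make a ring of five. C1-S7 drops to a single bond, and C3-C5 drops to a single bond. For the trifluoromethyl member we write `CC(C)/[CH:1]=[S+:7]/[O-:9].C[C:3](C(F)(F)F)=[CH2:5]>>CC(C)[C@@H:1]1[S:7][O:9][CH2:5][C@@:3]1(C)C(F)(F)F`.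

Now the four alkenes, in two pairs. Two partners carry a fluorinated carbon on C3: the trifluoromethyl member, `[CH2:5]=[C:3](C)C(F)(F)F`, with three fluorines, and the difluoromethyl member, `[CH2:5]=[C:3](C)C(F)F`, with two fluorines and a hydrogen. Two carry a ring on C3: the oxazol-2-yl member, `C=C(C)c1ncco1`, joined through the ring carbon between oxygen and nitrogen, and the cyclopropyl member, `C=C(C)C1CC1`, joined through a carbon of a three-membered ring.

What should the group on C3 do to the barrier? From the structures one would expect the oxazol-2-yl ring to give the lowest barrier, because it should conjugate with the alkene and help C3. The forecaster reasoned that the cyclopropyl ring would also conjugate through its bent bonds, though less well, and would come second. The difluoromethyl group should withdraw inductively with no conjugation to help C3, and its fluorines should repel the approaching dipole. The forecaster judged the trifluoromethyl group to be the worst case, with the strongest withdrawal and no conjugation at all. One would therefore expect the barriers to rise from the oxazol-2-yl member through the cyclopropyl and difluoromethyl members to the trifluoromethyl member.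

Before we write any energy, one convention: what follows is electronic energy at ωB97M-V/def2-TZVP on geometries from B3LYP-D3(BJ)/def2-SVP in the gas phase wherever nothing else is named, with each barrier counted from the separated molecules. The members are compared by their endo transition states, and the exo ones are left out. Endo and exo go by the alkene's methyl group here, and not by the group that is varied. On the computed barriers, the blind forecast that the barriers would rise in the order the oxazol-2-yl member, the cyclopropyl member, the difluoromethyl member and the trifluoromethyl member does not hold: in rising order of the barrier in electronic energy above the separated molecules at ωB97M-V/def2-TZVP//B3LYP-D3(BJ)/def2-SVP in the gas phase: the oxazol-2-yl member, 19.6 kcal/mol; the trifluoromethyl member, 20.8 kcal/mol; the difluoromethyl member, 22.0 kcal/mol; the cyclopropyl member, 23.5 kcal/mol. Across the four partners the calculation spans a range of 3.9 kcal/mol between the lowest and the highest value of the barrier in electronic energy above the separated molecules at ωB97M-V/def2-TZVP//B3LYP-D3(BJ)/def2-SVP in the gas phase in the series.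

We can also look at the whole reaction, from the separate molecules to the closed ring. For the trifluoromethyl partner the calculation has a reaction energy for the trifluoromethyl member of -32.3 kcal/mol in electronic energy between the separate, relaxed molecules of the two sides at ωB97M-V/def2-TZVP//B3LYP-D3(BJ)/def2-SVP in the gas phase. Its fluorinated neighbour comes out with a reaction energy for the difluoromethyl member of -33.2 kcal/mol in electronic energy between the separate, relaxed molecules of the two sides at ωB97M-V/def2-TZVP//B3LYP-D3(BJ)/def2-SVP in the gas phase. Turning to the rings, we write down a reaction energy for the oxazol-2-yl member of -31.6 kcal/mol in electronic energy between the separate, relaxed molecules of the two sides at ωB97M-V/def2-TZVP//B3LYP-D3(BJ)/def2-SVP in the gas phase. The last entry in this column is a reaction energy for the cyclopropyl member of -32.1 kcal/mol in electronic energy between the separate, relaxed molecules of the two sides at ωB97M-V/def2-TZVP//B3LYP-D3(BJ)/def2-SVP in the gas phase.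

Now we go to the saddle points and take one forming bond at a time. The optimised structures have C1-C3 at 2.34 Å at the transition state of the trifluoromethyl member and C1-C3 at 2.32 Å at the transition state of the difluoromethyl member. Beside them we put C1-C3 at 2.37 Å at the transition state of the oxazol-2-yl member and C1-C3 at 2.26 Å at the transition state of the cyclopropyl member. And the C1-C3 distance at the transition state, does it go along with the barrier? Among the four members, in every pair that differs in both, the lower barrier in electronic energy above the separated molecules at ωB97M-V/def2-TZVP//B3LYP-D3(BJ)/def2-SVP in the gas phase goes with the longer C1-C3 distance at the transition state; in two further pairs the barrier differs though that distance does not. Now the other forming bond. In rising order of the length of O9-C5 at the transition state: the oxazol-2-yl member, 1.94 Å; the trifluoromethyl member, 2.00 Å, and the difluoromethyl member, 2.03 Å, about the same; the cyclopropyl member, 2.07 Å. Does the O9-C5 distance go along with the barrier as well? Among the four members, in every pair that differs in both, the lower barrier in electronic energy above the separated molecules at ωB97M-V/def2-TZVP//B3LYP-D3(BJ)/def2-SVP in the gas phase goes with the shorter O9-C5 distance at the transition state; in one further pair the barrier differs though that distance does not. Bond orders come next on the board.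

Bond orders are Wiberg bond orders in the IAO basis, at B3LYP-D3(BJ)/def2-SVP. On how evenly the two new bonds come along, in rising order of the synchronicity at the transition state: the oxazol-2-yl member, 0.82; the trifluoromethyl member, 0.91, and the difluoromethyl member, 0.94, about the same; the cyclopropyl member, 1.00. Two members deserve a note here: at the transition state of the cyclopropyl member, O9-C5 and C1-C3 are about equally far along, and O9-C5 and C1-C3 are about equally far along at the transition state of the difluoromethyl member. Last, we ask how far the pair has come on the way to the ring. On average the two forming bonds stand at 38% of their change in bond order at the transition state of the trifluoromethyl member, and on average the two forming bonds stand at 38% of their change in bond order at the transition state of the difluoromethyl member. For the two ring partners, on average the two forming bonds stand at 39% of their change in bond order at the transition state of the oxazol-2-yl member, and on average the two forming bonds stand at 38% of their change in bond order at the transition state of the cyclopropyl member. Along the path as a whole, the transition state is early in all four members.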